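`CC[C@@H:1](CC(=O)OC)[C:6](=O)[N:9]=[N+:2]=[N-:7]`

C6 is a carbonyl carbon whose other two neighbours are the stereocentre C1 and the azide nitrogen N9. N9 opens the chain N9, N2, N7, in which N2 carries a formal positive charge and N7 a formal negative charge, while C1 carries a hydrogen, an ethyl group and a methylene group bearing a methyl ester: `CC[C@@H:1](CC(=O)OC)[C:6](=O)[N:9]=[N+:2]=[N-:7]>>CC[C@@H:1](CC(=O)OC)[N:9]=[C:6]=O.[N:2]#[N:7]`. The step drawn here, read from left to right, is a Curtius rearrangement. The left side holds one molecule, the acyl azide `CC[C@@H:1](CC(=O)OC)[C:6](=O)[N:9]=[N+:2]=[N-:7]`. The right side holds two molecules, the isocyanate `CC[C@@H:1](CC(=O)OC)[N:9]=[C:6]=O` and dinitrogen `[N:2]#[N:7]`. C1-N9 forms and C1-C6 breaks, so C1 passes from C6 to N9. N9-N2 breaks, which separates the atoms N2 and N7 from the organic fragment as a diatomic molecule. C6-N9 rises to a double bond. C6 then has only N9 and its oxygen as neighbours, each joined to it by a double bond, and it holds no bond to any carbon. N2-N7 rises to a triple bond, and the formal charges on N2 and N7 are gone. N9 now stands between C1 and C6, in the chain that ends at the oxygen of the isocyanate group. All energies are electronic energies in the gas phase; both levels are run on one set of geometries, from B3LYP-D3(BJ)/def2-SVP; by reaction energy is meant the difference between the separate, relaxed molecules of the two sides. This step's reaction energy is -44.9 kcal/mol at B3LYP-D3(BJ)/def2-SVP and -48.9 kcal/mol at B3LYP-D3(BJ)/def2-TZVP, a shift of -4.0 kcal/mol. Among the 224 steps counted for this class, the shift has its median at -4.8 kcal/mol; -5.4 kcal/mol to -4.5 kcal/mol holds eight of ten; among those counted, this step lies over that span. On a further step of the class, the class's rule gives its reaction energy at B3LYP-D3(BJ)/def2-TZVP as the one at B3LYP-D3(BJ)/def2-SVP less 4.8 kcal/mol; the margin is 0.6 kcal/mol, that span's farthest reach from its median; that margin is on the change of level alone. For this step the rule yields -44.9 kcal/mol less 4.8 kcal/mol, that is -49.7 kcal/mol; at B3LYP-D3(BJ)/def2-TZVP the calculation gives -48.9 kcal/mol; the difference, 0.8 kcal/mol, is outside the margin.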